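Start with the frontier orbitals, and with who is who: partner A is `CC/[C:4](C)=[S+:8]/[O-:2]`, which bears O2, C4 and S8, and partner B is `[CH2:3]=[CH:1]C(=O)OC`, which bears C1 and C3. Partner A has the HOMO of partner A at -6.3 eV at B3LYP-D3(BJ)/def2-SVP and the LUMO of partner A at -1.7 eV at B3LYP-D3(BJ)/def2-SVP. Partner B has the HOMO of partner B at -7.6 eV at B3LYP-D3(BJ)/def2-SVP and the LUMO of partner B at -1.4 eV at B3LYP-D3(BJ)/def2-SVP. Two pairings of orbitals are open across the partners, and the question to carry along is which way electrons move. The gap from the HOMO of partner B to the LUMO of partner A at B3LYP-D3(BJ)/def2-SVP, 5.9 eV, is larger than the gap from the HOMO of partner A to the LUMO of partner B at B3LYP-D3(BJ)/def2-SVP, 4.9 eV.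

Now the whole step as drawn, atom by atom: `CC/[C:4](C)=[S+:8]/[O-:2].COC(=O)[CH:1]=[CH2:3]>>CC[C@@:4]1(C)[S:8][O:2][C@@H:1](C(=O)OC)[CH2:3]1`.

The step drawn here, read from left to right, is a 1,3-dipolar cycloaddition of a sulfine (a thiocarbonyl oxide) to an alkene.

Reading the left side: C4 carries a methyl and an ethyl group and is double-bonded to S8, which has the formal plus charge, while O2 on sulfur has the formal minus charge. In the other molecule C1 bears the ester group and C3 is the methylene end of the double bond. On the right stands a five-membered ring of C4, S8, O2, C1 and C3. Two bonds form, C4-C3 and O2-C1. C4-S8 drops to a single bond, and so does C3-C1. S8-O2 is drawn single on both sides. The ester group sits on C1, the atom that meets O2.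

Do the two new bonds grow at one pace, or does one run on? How far has each come at the saddle point, and where on the path does that point lie?

The transition state is endo, with the ester carbonyl group s-cis to the C3-C1 double bond and the reacting atoms in a ring of five atoms. Its geometry has lengths of 2.07 Å for C4-C3 and 2.30 Å for O2-C1 at the transition state. For scale, the ring has C4-C3 at 1.56 Å at the product end of the path and O2-C1 at 1.41 Å.

By bond order is meant the Wiberg bond order in the IAO basis, by charge the IAO charge, at B3LYP-D3(BJ)/def2-SVP. Which new bond has come further? The bond order of C4-C3 at the transition state, 0.48, is larger than that of O2-C1, 0.25. C4-C3 has covered 49% of the way to its product bond order at the transition state, and O2-C1 has covered 26% of the way to its product bond order. Along the path O2-C1 lags behind C4-C3. The step has a synchronicity of 0.69 at the transition state. The path has a single stage. The two forming bonds have made 37% of their change in bond order on average at the transition state, and the saddle point is early.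

And the bonds present from the start? The saddle point carries C4-S8 with a bond order of 1.21 at the transition state, C3-C1 with a bond order of 1.45 and S8-O2 with a bond order of 1.18.

Back to the electrons: what does each partner carry at this point? The calculation has a net charge of 0.02 e on partner A at the transition state and a net charge of -0.02 e on partner B at the transition state.

For the energies, note the convention: barriers are counted from the complex of the two partners; unless something else is named they are given in free energy (low modes after Grimme, 1 atm), in the gas phase, at ωB97M-V/def2-TZVP//B3LYP-D3(BJ)/def2-SVP. What does it cost to bend each partner into shape, and what comes back from their contact? The 20.7 kcal/mol of electronic energy to distort partner A, the 9.0 kcal/mol of electronic energy to distort partner B and the electronic interaction energy of -22.3 kcal/mol between them add up to the barrier of 7.4 kcal/mol in electronic energy above the separated molecules at B3LYP-D3(BJ)/def2-SVP in the gas phase.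

How high is the barrier itself? The calculation finds a barrier of 26.5 kcal/mol in free energy (low modes after Grimme, 1 atm) above the complex of the two partners at ωB97M-V/def2-TZVP//B3LYP-D3(BJ)/def2-SVP in the gas phase. Where does the step end? The path closes with a reaction energy of -18.2 kcal/mol in free energy (low modes after Grimme, 1 atm) between the minima at the two ends of the path at ωB97M-V/def2-TZVP//B3LYP-D3(BJ)/def2-SVP in the gas phase.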